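In `Fc1cccc([C:6]#[N+:8][O-:5])c1` the carbon C6 bears a phenyl ring with a fluorine atom meta to C6; C6 is triply bonded to N8, which carries the formal positive charge and is bonded to O5, the bearer of the formal negative charge. In `CO[C:4]#[CH:9]` the alkyne carbon C4 bears a methoxy group through its oxygen, and the alkyne carbon C9 bears a hydrogen atom. The product as drawn is `CO[c:4]1[c:6](-c2cccc(F)c2)[n:8][o:5][cH:9]1`. As drawn, from left to right, this step is a 1,3-dipolar cycloaddition of a nitrile oxide to an alkyne. Two bonds form: C6-C4 joins the aryl-bearing carbon to the methoxy-bearing alkyne carbon, and O5-C9 joins the negatively charged oxygen to the hydrogen-bearing alkyne carbon. The product is an isoxazole, a five-membered ring in which N8 and O5 are neighbours. The triple bonds C6-N8 and C4-C9 of the reactants become ring bonds of that product, and N8 and O5 carry no formal charge there. At the saddle point the reacting atoms form a ring of five atoms. Barriers are heights above the separated molecules; the geometries are those optimised in the gas phase, and a solvent model enters by single-point energies on them; the level is B3LYP-D3(BJ)/def2-SVP throughout, and the kind of energy is electronic. This step's barrier is 11.1 kcal/mol in the gas phase and 12.7 kcal/mol in a conductor-like polarizable continuum model of toluene; that makes a shift of +1.6 kcal/mol. Among the steps counted for the class, 285 in all, the median shift of the barrier is +1.1 kcal/mol; eight of ten lie between +0.6 kcal/mol and +1.6 kcal/mol; this step, itself counted, lies at the upper edge of that span. When a further step of the class is taken up, the barrier in the conductor-like model of toluene is estimated as the one in the gas phase plus 1.1 kcal/mol, plus or minus 0.5 kcal/mol, the span's greatest distance from the median; no error of a continuum model is in that margin, only the spread of the shift. Carried out on this step, the rule gives 11.1 kcal/mol plus 1.1 kcal/mol, that is 12.2 kcal/mol, while the conductor-like model of toluene gives 12.7 kcal/mol; the gap, 0.5 kcal/mol, lies inside the margin; without the 1.1 kcal/mol of the rule the gap is 1.6 kcal/mol.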